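How far does the barrier of this step differ from one level of theory to another?

Start with the bonds in `[CH:6]#[N+:1][S-:7].C[C:5](C)=[CH:8]c1cccnc1>>C[C:5]1(C)[CH:6]=[N:1][S:7][C@@H:8]1c1cccnc1`. C6-C5 and S7-C8 are the two bonds that form, and no bond breaks. C5-C8, the double bond of the alkene, drops to a single bond. C6-N1 is drawn triple on the left and double on the right. Now look at the atoms around them. C6 carries one hydrogen and is bonded to N1, which has the formal plus charge. N1 is bonded to S7, which has the formal minus charge. C5 bears the two methyl groups, and C8 bears one hydrogen and the pyridine ring. On the right, C5, C6, N1, S7 and C8 make a ring of five atoms, and the formal charges are gone.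

As drawn, from left to right, this step is a 1,3-dipolar cycloaddition of a nitrile sulfide to an alkene.

The saddle point and the minima on both sides were optimised at B3LYP-D3(BJ)/def2-SVP, and every other level here is a single point on those geometries. Your question therefore comes in two parts. What does going to another level do to the barrier at this one saddle point? And how high is that barrier at each level?

What follows is electronic energy at B3LYP-D3(BJ)/def2-SVP in the gas phase wherever nothing else is named, with each barrier counted from the separated molecules. Take the shifts one at a time. Going from B3LYP-D3(BJ)/def2-SVP to M06-2X/def2-TZVP//B3LYP-D3(BJ)/def2-SVP, in electronic energy in the gas phase, raises the barrier, counted from the separated molecules, by 6.8 kcal/mol. Next, going from B3LYP-D3(BJ)/def2-SVP to PBE0-D3(BJ)/def2-TZVP//B3LYP-D3(BJ)/def2-SVP, in electronic energy in the gas phase, raises the barrier, counted from the separated molecules, by 1.8 kcal/mol.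

Now the barriers themselves, beginning with the geometry's own level and then in that same order. With the saddle point and the minima on both sides kept as optimised at B3LYP-D3(BJ)/def2-SVP, the barrier in electronic energy above the separated molecules in the gas phase comes to 6.2 kcal/mol at B3LYP-D3(BJ)/def2-SVP, 13.0 kcal/mol at M06-2X/def2-TZVP and 8.1 kcal/mol at PBE0-D3(BJ)/def2-TZVP.

The energy of the whole step is a separate question, from the two reactants to the finished ring. The calculation assigns the step a reaction energy of -43.4 kcal/mol in electronic energy between the separate, relaxed molecules of the two sides at B3LYP-D3(BJ)/def2-SVP in the gas phase. The single points on those geometries give a reaction energy of -45.3 kcal/mol in electronic energy between the separate, relaxed molecules of the two sides at M06-2X/def2-TZVP//B3LYP-D3(BJ)/def2-SVP in the gas phase. The remaining level gives a reaction energy of -50.7 kcal/mol in electronic energy between the separate, relaxed molecules of the two sides at PBE0-D3(BJ)/def2-TZVP//B3LYP-D3(BJ)/def2-SVP in the gas phase.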